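What sits on the reacting atoms in `COC(OC)[C:4]#[N+:6][CH-:7][C:5](C)=[CH2:2]>>COC(OC)[C:4]1=[N:6][CH:7]=[C:5](C)[CH2:2]1`? C4 carries a carbon with two methoxy groups and is triple-bonded to N6. N6 bears a formal plus charge. C7, with one hydrogen, bears a formal minus charge. C5 carries a methyl group and is double-bonded to the methylene end C2.

The step drawn here, read from left to right, is a 1,5-electrocyclisation of a C-vinyl nitrile ylide.

As drawn, one bond forms, C4-C2. The product is a five-membered ring. C5-C2 drops to a single bond, C4-N6 drops to a double bond, and C7-C5 rises to a double bond.

What is the distance between C4 and C2 at the saddle point? The optimised structure has C4-C2 at 2.44 Å at the transition state, and the ring closes with C4-C2 at 1.51 Å at the product end of the path. How much of a bond does that distance amount to? By bond order is meant the Wiberg bond order in the IAO basis, by charge the IAO charge, at B3LYP-D3(BJ)/def2-SVP. The saddle point carries a bond order of 0.30 for C4-C2 at the transition state, and C4-C2 has covered 25% of the way to its product bond order. What about the bonds along the chain? There the structure shows a bond order of 1.56 for C5-C2, a bond order of 1.29 for C7-C5 and a bond order of 1.41 for C7-N6. Do these changes come apart into separate stages? Along the path the bonds change in one stage. Where does that place the saddle point between the two ends? This is an early transition state.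

What happens to the charge on the two closing atoms? One of them appears as C4 with a charge of -0.07 e at the reactant end of the path and then C4 with a charge of 0.01 e at the transition state. The other appears as C2 with a charge of -0.32 e at the reactant end of the path and then C2 with a charge of -0.34 e at the transition state.

How high is the climb, and does the answer rest on a single functional? The level is ωB97X-D/def2-TZVP//B3LYP-D3(BJ)/def2-SVP in the gas phase and the energies are given in electronic energy, unless something else is named; a barrier is counted from the reactant at its lowest located minimum. In the calculation, on the geometries optimised at B3LYP-D3(BJ)/def2-SVP, the saddle point's and those of the minima on both sides, the barrier in electronic energy above the reactant at its lowest located minimum in the gas phase comes to 12.0 kcal/mol at B3LYP-D3(BJ)/def2-SVP, 12.2 kcal/mol at M06-2X/6-311+G(d,p), 11.3 kcal/mol at PBE0-D3(BJ)/def2-SVP, 11.3 kcal/mol at ωB97X-D/6-311+G(d,p) and 12.0 kcal/mol at ωB97X-D/def2-TZVP. Does a polar continuum shift that number? Going from the gas phase to the SMD (solvation model based on density) continuum model of acetonitrile at B3LYP-D3(BJ)/def2-SVP, in electronic energy, moves the barrier, counted from the reactant at its lowest located minimum, by 0.3 kcal/mol, which counts as about the same. And where does the step end? The calculation arrives at a reaction energy of -49.5 kcal/mol between the reactant and the product, each at its lowest located minimum, in electronic energy at ωB97X-D/def2-TZVP//B3LYP-D3(BJ)/def2-SVP in the gas phase.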